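Study notes, one step to keep straight: `C/[N:3]=[C:7](\C)[O:1][C:2](=O)c1ccc(F)cc1>>C[N:3]([C:7](C)=[O:1])[C:2](=O)c1ccc(F)cc1`.

As drawn, from left to right, this step is a Mumm rearrangement.

On seeing the two structures, the forecaster thought of an intramolecular shift, with the aroyl carbon C2 leaving O1 and attaching to N3. The forecaster reasoned that the imidate would become an imide in this one move.

Reading the drawing for myself: in the reactant, O1 stands between C7 and C2, and N3 is double-bonded to C7 and carries a methyl group. C7 carries the other methyl group. C2 carries a carbonyl oxygen and the para-fluorophenyl ring. In the product, N3 is bonded to C7, to C2 and to its methyl group, and C7 is double-bonded to O1. So N3-C2 forms and O1-C2 breaks; C7-O1 rises to a double bond and C7-N3 drops to a single bond.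

The forecaster pictured a closed transition state running through N3, C7, O1 and C2, since the two bonds would share C2 and C7 would hold the two heteroatoms together. It expected C2 to become roughly tetrahedral as the lone pair on N3 pushed into the aroyl carbonyl and O1-C2 lengthened. The forecaster argued that the methyl group on N3 would make that nitrogen a decent nucleophile. It thought the para-fluorophenyl carbonyl would be electrophilic enough to accept the attack. The forecaster judged that a closed shift of this kind would be concerted and slow, though thermally accessible. It reasoned that no cost of bringing two molecules together would enter, yet it still expected a slow step. The forecaster reasoned that the closed arrangement would need both bonds partly made and partly broken at once, so it expected a central transition state. It guessed that N3-C2 and O1-C2 would both come out at about the same stretched length.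

Now the calculation, geometry to begin with. The optimised reactant has O1-C2 measuring 1.40 Å at the reactant end of the path. The optimised saddle structure has O1-C2 measuring 1.75 Å at the transition state. The forecast of 1.88 Å for O1-C2 came out 0.13 Å too long, which counts as a hit. The forming side comes next, where the calculation places N3-C2 measuring 1.86 Å. For this distance, the forecast of 1.92 Å for N3-C2 came out 0.06 Å too long, which counts as a hit. Then comes N3-C2 measuring 1.42 Å at the product end of the path.

Bond orders are Wiberg bond orders in the IAO basis and charges are IAO charges, at B3LYP-D3(BJ)/def2-SVP. How far have the two bonds come? N3-C2 stands at 42% of its change in bond order at the transition state, and O1-C2 stands at 46% of its change in bond order. The two forming and breaking bonds have made 44% of their change in bond order on average. On the look of the structure, the blind forecast that the transition state would be central holds: this is a central transition state. At the transition state, O1-C2 and N3-C2 are about equally far along. The underlying values are a bond order of 0.45 for N3-C2 at the transition state and a bond order of 0.50 for O1-C2. Around C7, the calculation shows a bond order of 1.27 for C7-O1 and a bond order of 1.56 for C7-N3.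

Each charge is worth reading beside its reactant value. For the oxygen, compare O1 with a charge of -0.36 e at the reactant end of the path with O1 with a charge of -0.44 e at the transition state. The nitrogen pairs N3 with a charge of -0.33 e at the reactant end of the path with N3 with a charge of -0.26 e at the transition state. The carbon between them shows C2 with a charge of 0.53 e at the reactant end of the path beside C2 with a charge of 0.49 e at the transition state.

That leaves the energies. What follows is free energy (low modes after Grimme, 1 M) at ωB97M-V/def2-TZVP on geometries from B3LYP-D3(BJ)/def2-SVP in the gas phase wherever nothing else is named, with each barrier counted from the minimum at the reactant end of the path. Across the path the calculation gives a reaction energy in free energy (low modes after Grimme, 1 M) between the minima at the two ends of the path at ωB97M-V/def2-TZVP//B3LYP-D3(BJ)/def2-SVP in the gas phase that comes to -13.6 kcal/mol. Last comes the climb itself, a barrier in free energy (low modes after Grimme, 1 M) above the minimum at the reactant end of the path at ωB97M-V/def2-TZVP//B3LYP-D3(BJ)/def2-SVP in the gas phase that comes to 18.5 kcal/mol. The blind forecast of 30.0 kcal/mol for the barrier in free energy (low modes after Grimme, 1 M) above the minimum at the reactant end of the path at ωB97M-V/def2-TZVP//B3LYP-D3(BJ)/def2-SVP in the gas phase came out 11.5 kcal/mol too high.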